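In `CO[C:1](=[CH2:5])/[C:6](C(F)(F)F)=[CH:8]\[CH3:9]>>CO/[C:1]([CH3:5])=[C:6](\C(F)(F)F)[CH:8]=[CH2:9]`, a methoxy group sits on C1 and a trifluoromethyl group sits on C6, the atom next to C1. C1 also carries the methylene end C5, and H9 sits on the methyl end C9, which is joined to C8. H9-C9 breaks and H9-C5 forms. C1-C5 drops to a single bond, C8-C6 drops to a single bond, C9-C8 rises to a double bond and C6-C1 rises to a double bond.

As drawn, from left to right, this step is a [1,5]-sigmatropic hydrogen shift.

A sceptic wants to know what has to be fixed before a barrier means anything. How high is this saddle point above the reactant? What becomes of that height when the kind of energy changes? What becomes of it when the level changes and the geometries stay? Where does the step end?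

Unless the sentence names something else, read every energy as electronic energy at ωB97M-V/def2-TZVP on geometries from B3LYP-D3(BJ)/def2-SVP in the gas phase and every barrier as measured from the reactant at its lowest located minimum. On that footing the calculation finds a barrier of 39.3 kcal/mol at ωB97M-V/def2-TZVP//B3LYP-D3(BJ)/def2-SVP in the gas phase, in electronic energy, above the reactant at its lowest located minimum.

What happens once zero-point energy is included? Including it gives a barrier of 36.4 kcal/mol at ωB97M-V/def2-TZVP//B3LYP-D3(BJ)/def2-SVP in the gas phase, in electronic energy with zero-point energy, above the reactant at its lowest located minimum. Enthalpy comes next, with a barrier of 35.8 kcal/mol at ωB97M-V/def2-TZVP//B3LYP-D3(BJ)/def2-SVP in the gas phase, in enthalpy, above the reactant at its lowest located minimum. Free energy stands at a barrier of 37.3 kcal/mol at ωB97M-V/def2-TZVP//B3LYP-D3(BJ)/def2-SVP in the gas phase, in free energy (harmonic, 1 atm), above the reactant at its lowest located minimum. The treatment of the low modes brings a barrier of 37.0 kcal/mol at ωB97M-V/def2-TZVP//B3LYP-D3(BJ)/def2-SVP in the gas phase, in free energy (low modes after Grimme, 1 atm), above the reactant at its lowest located minimum.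

Which reference does a free energy carry? A standard state names the reference pressure or concentration at which the free energy of each dissolved species is counted. For the harmonic treatment, the molar reference gives a barrier of 37.3 kcal/mol at ωB97M-V/def2-TZVP//B3LYP-D3(BJ)/def2-SVP in the gas phase, in free energy (harmonic, 1 M), above the reactant at its lowest located minimum. For the low-mode treatment, it gives a barrier of 37.0 kcal/mol at ωB97M-V/def2-TZVP//B3LYP-D3(BJ)/def2-SVP in the gas phase, in free energy (low modes after Grimme, 1 M), above the reactant at its lowest located minimum.

What if the geometries stay and only the level of theory changes? One set of structures, the saddle point and the minima on both sides as optimised at B3LYP-D3(BJ)/def2-SVP, gives a barrier in electronic energy above the reactant at its lowest located minimum in the gas phase of 34.7 kcal/mol at B3LYP-D3(BJ)/def2-SVP, 36.3 kcal/mol at B3LYP-D3(BJ)/6-31G(d), 36.2 kcal/mol at B3LYP-D3(BJ)/def2-TZVP, 38.6 kcal/mol at ωB97X-D/def2-TZVP and 39.3 kcal/mol at ωB97M-V/def2-TZVP. Each of these can be held against the geometry's own level. For the first comparison, from B3LYP-D3(BJ)/def2-SVP to B3LYP-D3(BJ)/6-31G(d)//B3LYP-D3(BJ)/def2-SVP the barrier, counted from the reactant at its lowest located minimum, rises by 1.6 kcal/mol; both barriers are in electronic energy in the gas phase. For the second, from B3LYP-D3(BJ)/def2-SVP to B3LYP-D3(BJ)/def2-TZVP//B3LYP-D3(BJ)/def2-SVP the barrier, counted from the reactant at its lowest located minimum, rises by 1.5 kcal/mol; both barriers are in electronic energy in the gas phase. For the third, from B3LYP-D3(BJ)/def2-SVP to ωB97X-D/def2-TZVP//B3LYP-D3(BJ)/def2-SVP the barrier, counted from the reactant at its lowest located minimum, rises by 3.9 kcal/mol; both barriers are in electronic energy in the gas phase.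

Where does the step lead? One calculation has a reaction energy of 4.0 kcal/mol at B3LYP-D3(BJ)/def2-SVP in the gas phase, in electronic energy, between the minima at the two ends of the path. Another has a reaction energy of 4.6 kcal/mol at ωB97M-V/def2-TZVP//B3LYP-D3(BJ)/def2-SVP in the gas phase, in electronic energy, between the minima at the two ends of the path.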